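In `CCC[C:8]#[N+:7][CH-:2]/[CH:6]=[N:1]/C>>CCC[c:8]1[n:7][cH:2][cH:6][n:1]1C`, the bond to make is C8-N1, and no bond has to be broken. As drawn, from left to right, this step is a ring closure of a C-imidoyl nitrile ylide to an imidazole. The reactant is an open chain, with C8, N7, C2, C6 and N1 in a row. C8 carries a propyl group and is triple-bonded to N7, which bears the formal plus charge. C2 bears the formal minus charge and one hydrogen, and it is singly bonded to both N7 and C6. C6 has one hydrogen and a double bond to N1, and N1 carries a methyl group. The new C8-N1 bond closes a five-membered ring with no formal charges. In the product, C2-C6 rises to a double bond, C6-N1 drops to a single bond, and C8-N7 drops to a double bond. Every barrier here is an electronic energy at B3LYP-D3(BJ)/def2-SVP; every structure stays as optimised in the gas phase; a solvent model changes the energy alone; as its zero a barrier has the reactant at its lowest located minimum. This step's barrier stands at 3.6 kcal/mol in the gas phase and at 4.4 kcal/mol in a conductor-like polarizable continuum model of acetonitrile, a shift of +0.8 kcal/mol with the change of medium. With 64 steps of this class counted, the median shift of the barrier is +0.9 kcal/mol; eight of ten lie between +0.4 kcal/mol and +1.3 kcal/mol; this step belongs to those counted and lies within that span. For a further step that belongs to this class, the class's rule gives that step's barrier in the conductor-like model of acetonitrile as the one in the gas phase plus 0.9 kcal/mol; the margin on that is 0.5 kcal/mol (so far does the span reach from its median); what the margin covers is the shift's spread among the counted steps, not a model's error; with 0.5 kcal/mol of margin on 0.9 kcal/mol, eight cases of ten share the sign of the shift, while its size runs from +0.4 kcal/mol to +1.3 kcal/mol. On the present step 3.6 kcal/mol plus 0.9 kcal/mol comes out at 4.5 kcal/mol, and the calculation in the conductor-like model of acetonitrile has 4.4 kcal/mol; the gap, 0.1 kcal/mol, lies inside the margin; without the 0.9 kcal/mol of the rule the gap is 0.8 kcal/mol.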